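I start with the ring as drawn: `O=[C:7]1[N:9](O)[CH2:1][CH2:4]1`. It has four ring atoms: C7, N9, C1 and C4. C7 carries the carbonyl oxygen. N9 carries a hydroxy group. C1 and C4 are plain methylene carbons. C1 sits next to N9, C4 sits next to C7.

A four-membered ring can split into two pieces in two ways. I take opposite ring bonds in pairs.

Path 1: `O=[C:7]1[N:9](O)[CH2:1][CH2:4]1>>O[N:9]=[CH2:1].O=[C:7]=[CH2:4]`. Here C1-C4 breaks and N9-C7 breaks. C4-C7 rises to a double bond and C1-N9 rises to a double bond. The fragments are `C=NO` and `C=C=O`.

Path 2: `O=[C:7]1[N:9](O)[CH2:1][CH2:4]1>>[CH2:4]=[CH2:1].O=[C:7]=[N:9]O`. Here C4-C7 breaks and C1-N9 breaks. C1-C4 rises to a double bond and N9-C7 rises to a double bond. The fragments are `C=C` and `O=C=NO`.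

In both paths the reacting atoms form a ring of four atoms at the transition state. The same four atoms, the other pair of cuts.

What would one say from the structures alone? The forecaster reasoned that path 1 has to give up the amide bond, which it thought to be the strongest bond of the ring through the nitrogen lone pair leaning into the carbonyl. The forecaster judged the ketene fragment of path 1 to be a poorly stabilised cumulene. The forecaster argued that path 2 would cut only ordinary single bonds, and that the amide link would pass over directly into an isocyanate. It reasoned that the nitrogen lone pair and the hydroxy oxygen should support that heterocumulene. The forecaster expected that path 2 would have the markedly lower barrier.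

Now I need energies, and a convention for them: what follows is electronic energy at ωB97M-V/def2-TZVP on geometries from B3LYP-D3(BJ)/def2-SVP in the gas phase wherever nothing else is named, with each barrier counted from the minimum at the reactant end of the path. On the ranking, the blind forecast that path 2 would have the lower barrier holds: the barrier in electronic energy above the minimum at the reactant end of the path at ωB97M-V/def2-TZVP//B3LYP-D3(BJ)/def2-SVP in the gas phase on path 1, 65.4 kcal/mol, is higher than that on path 2, 49.7 kcal/mol. As for the size of the difference, the blind forecast of 10.0 kcal/mol for the gap by which path 2 would lie below the other, both barriers taken in electronic energy above the minimum at the reactant end of the path at ωB97M-V/def2-TZVP//B3LYP-D3(BJ)/def2-SVP in the gas phase, came out 5.7 kcal/mol too small.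

I commit to the comparison. In the calculation, the barrier in electronic energy above the minimum at the reactant end of the path at ωB97M-V/def2-TZVP//B3LYP-D3(BJ)/def2-SVP in the gas phase of path 2 lies 15.7 kcal/mol below that of path 1. By these numbers, path 2 is favoured over path 1, of the paths computed.

Next I check the geometry's own level. There path 1 has a 62.2 kcal/mol barrier in electronic energy above the minimum at the reactant end of the path at B3LYP-D3(BJ)/def2-SVP in the gas phase on path 1. Path 2 shows a 47.9 kcal/mol barrier in electronic energy above the minimum at the reactant end of the path at B3LYP-D3(BJ)/def2-SVP in the gas phase on path 2.

What about the ends of the two paths? For the fragments, the reaction energy in electronic energy between the minima at the two ends of the path at ωB97M-V/def2-TZVP//B3LYP-D3(BJ)/def2-SVP in the gas phase on path 1, 21.0 kcal/mol, is lower than that on path 2, 27.6 kcal/mol.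

Now the transition states themselves. I need bond orders and charges, and a word on what they are: the charges are IAO charges and the bond orders are of Wiberg's kind, in the IAO basis, at B3LYP-D3(BJ)/def2-SVP.

How far along is each saddle point? The computed bond orders say that the transition state of path 1 is central, and that the transition state of path 2 is late. Side by side, the mean share of their change in bond order that the two breaking bonds have made at the transition state of path 1, 53%, is smaller than that at the transition state of path 2, 63%.

Which cut runs in front within each path? I find that at the transition state of path 1, C1-C4 is further along than N9-C7. On the other path, at the transition state of path 2, C4-C7 is less advanced than C1-N9. For the evenness of the four changes, the synchronicity at the transition state of path 1, 0.77, is larger than that at the transition state of path 2, 0.71.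

Then the charges, atom by atom. The carbonyl carbon: the optimised saddle point has C7 with a charge of 0.40 e at the transition state of path 1, and its rival has C7 with a charge of 0.43 e at the transition state of path 2. The nitrogen: the charge on N9 at the transition state of path 1, -0.07 e, is more positive than that at the transition state of path 2, -0.25 e. The methylene carbon next to nitrogen: I read C1 with a charge of -0.03 e at the transition state of path 1 against C1 with a charge of -0.16 e at the transition state of path 2. The methylene carbon next to the carbonyl: the charge on C4 at the transition state of path 2, -0.26 e, is more positive than that at the transition state of path 1, -0.44 e.

Does the charge on C4 go along with the barrier here?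

In this pair the lower barrier in electronic energy above the minimum at the reactant end of the path at ωB97M-V/def2-TZVP//B3LYP-D3(BJ)/def2-SVP in the gas phase goes with the less negative charge on C4 at the transition state.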